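The bonds to be made and broken are named by the atom labels of the reaction `C[CH:6]=[N+:4]=[N-:7].C/[CH:8]=[CH:5]/C=O>>C[C@@H:6]1[N:4]=[N:7][C@H:5](C=O)[C@H:8]1C`. The step drawn here, read from left to right, is a 1,3-dipolar cycloaddition of a diazo compound to an alkene. The diazo compound `C[CH:6]=[N+:4]=[N-:7]` brings a chain of three reacting atoms, C6, N4 and N7: C6 is doubly bonded to N4, N4 is doubly bonded to N7, and the drawing puts a formal positive charge on N4 and a formal negative charge on N7. The alkene `C/[CH:8]=[CH:5]/C=O` brings its two carbons C8 and C5, drawn trans across their double bond. Two bonds form. The new bond C6-C8 joins the carbon end of the diazo compound to C8, and the new bond N7-C5 joins its terminal nitrogen to C5. C6-N4 drops to a single bond, and C8-C5 drops to a single bond. What is broken is thus one of the two links of each of these double bonds, and no pair of bonded atoms is parted outright. Between N4 and N7 the drawing shows a double bond on both sides of the arrow, and the product `C[C@@H:6]1[N:4]=[N:7][C@H:5](C=O)[C@H:8]1C` carries no formal charges. Every atom of the two reactants stands in this one product, which holds a ring of five atoms: C6, N4, N7, C5 and C8, in that order around it. Each of the three reacting carbons bears one hydrogen and one group. C6 bears a methyl group, C8 bears a methyl group, and C5 bears a formyl group, whose carbonyl carbon is bonded directly to C5. N4 and N7 bear no substituent. In the product C6 carries its methyl group beside C8, which carries the other methyl group, while C5 links C8 to N7 and keeps the formyl group. C5, C6 and C8 are drawn as stereocentres in the product. At the saddle point the reacting atoms form a ring of five atoms, and the carbonyl of the formyl group lies s-cis to the reacting double bond C8-C5. A bond's progress is the share made of its change in Wiberg bond order from end to end of the path; the energies, electronic, in the gas phase, at B3LYP-D3(BJ)/def2-SVP, count from the complex of the two partners. 9.8 kcal/mol up to the saddle point, -23.6 kcal/mol from end to end of the path. The saddle point in numbers: C6-C8 2.13 Å (bond order 0.40) and N7-C5 2.51 Å (bond order 0.19). At the saddle point the two forming bonds have come 30% of their way on the mean; its class, 657 steps computed alike, has a median of 34%, with eight of ten from 27% to 39%: this step lies inside that span. Cut in two at their median reaction energy, -23.3 kcal/mol, these steps part so: the more downhill half has its saddle points at a median of 32%, the other half at 37%: in this class the bonds have come less far at the saddle points of the more downhill steps; this step is of the more downhill half. Three classes, computed alike and ordered by their median reaction energies, each with that median and, behind it, the median of how far the bonds have come at its saddle points: a diimide reduction of an alkene, 222 steps: -71.4 kcal/mol, 21%; this step's class, 657 steps: -23.3 kcal/mol, 34%; a 1,5-electrocyclisation of a vinyldiazo compound to a 3H-pyrazole, 58 steps: -2.4 kcal/mol, 41%. Within 7 points of the median of this step's class: there lie eight of ten or more of its steps, and so much a next step of the class has to allow for; less far the more downhill that next step is. For steps of this kind the more reliable ωB97M-V/def2-TZVP puts the reaction energy about 8 kcal/mol lower than B3LYP-D3(BJ)/def2-SVP does, which would make it about -32 kcal/mol for this step. At ωB97M-V/def2-TZVP the median reaction energy for this step's class would be about -31 kcal/mol in place of -23.3 kcal/mol. At ωB97M-V/def2-TZVP the median reaction energy for the 1,5-electrocyclisation of a vinyldiazo compound to a 3H-pyrazole would be about -9 kcal/mol in place of -2.4 kcal/mol.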